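What could the forecaster see, and what lay out of its reach? The forecaster saw the structures and the bonds that change, and it saw no number from the calculation. The step as drawn is `C/[N+:3]([CH2-:2])=[CH:6]/c1ccc([N+](=O)[O-])cc1.FC(F)(F)[C:1]#[CH:7]>>C[N:3]1[CH2:2][C:1](C(F)(F)F)=[CH:7][C@H:6]1c1ccc([N+](=O)[O-])cc1`. The step drawn here, read from left to right, is a 1,3-dipolar cycloaddition of an azomethine ylide to an alkyne. Partner A is `[CH2-:2]/[N+:3](C)=[CH:6]\c1ccc([N+](=O)[O-])cc1`, which bears C2, N3 and C6, and partner B is `[CH:7]#[C:1]C(F)(F)F`, which bears C1 and C7.

What does the drawing settle by itself? In partner A, N3 carries a methyl group and stands between C2 and C6. C2 is a methylene end with a formal negative charge, and C6 carries the nitrophenyl ring. In partner B, C1 carries the trifluoromethyl group and C7 carries the alkyne hydrogen. Two bonds form, C6-C7 and C2-C1. The triple bond C7-C1 is drawn as a double bond in the product, and the double bond N3-C6 as a single bond. The product contains a five-membered ring with one nitrogen. The drawing holds no energy and no distance, and those are what a forecast has to supply.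

The forecaster reasoned that C2 would be the nucleophilic end of partner A. It reasoned that conjugation into the nitrophenyl ring would damp C6. The forecaster judged C1 to be the more electrophilic alkyne carbon because of the trifluoromethyl group, which is probably a mistake, as that group usually makes the far carbon, here C7, the more electrophilic one. The forecaster pictured a short forming distance for C2-C1 and a long one for C6-C7. For the barrier, the forecaster thought that the polarisation of the partners should lower the climb. The forecaster reasoned that gathering two partners into one transition state should add an entropic penalty. It argued that the linear alkyne should pay for having to bend. The forecaster concluded with one figure for the barrier above the complex. The forecaster assumed that partner A should keep part of its planarity at the transition state. It concluded that the transition state would be early.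

What has to be established before any height can mean anything? A sceptic asks how many stages the path has. The path runs in one stage.

Energies need a stated convention, so that comes next. What follows is free energy (harmonic, 1 atm) at ωB97M-V/def2-TZVP on geometries from B3LYP-D3(BJ)/def2-SVP in the gas phase wherever nothing else is named, with each barrier counted from the complex of the two partners. How high is the climb? The calculation gives a barrier in free energy (harmonic, 1 atm) above the complex of the two partners at ωB97M-V/def2-TZVP//B3LYP-D3(BJ)/def2-SVP in the gas phase that comes to 4.6 kcal/mol. The blind forecast of 13.0 kcal/mol for the barrier in free energy (harmonic, 1 atm) above the complex of the two partners at ωB97M-V/def2-TZVP//B3LYP-D3(BJ)/def2-SVP in the gas phase was 8.4 kcal/mol too high. And what separates the two ends of the path? Here the calculation arrives at a reaction energy in free energy (harmonic, 1 atm) between the minima at the two ends of the path at ωB97M-V/def2-TZVP//B3LYP-D3(BJ)/def2-SVP in the gas phase that comes to -78.3 kcal/mol.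

Where do the forming bonds stand at the saddle point? The optimised structure has C6-C7 measuring 2.55 Å at the transition state. The forecast of 2.65 Å for C6-C7 was 0.10 Å too long, which counts as a hit. The second forming bond comes out with C2-C1 measuring 2.43 Å. The forecast of 2.20 Å for C2-C1 was 0.23 Å too short. What can those distances be held against? The finished ring supplies the yardstick, with C6-C7 measuring 1.51 Å at the product end of the path and C2-C1 measuring 1.50 Å.

Can distances alone say how much bonding exists? A second measure is needed. Bond orders are Wiberg bond orders in the IAO basis and charges are IAO charges, at B3LYP-D3(BJ)/def2-SVP. The calculation finds C6-C7 with a bond order of 0.18 at the transition state and C2-C1 with a bond order of 0.20. And the bonds already present in the partners? The same structure has C7-C1 with a bond order of 2.63 and C2-N3 with a bond order of 1.38.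

Has charge moved between the partners by this point? Partner A has given up 0.15 e of charge at the transition state, and partner B has taken up 0.15 e of charge at the transition state.

What does it cost each partner to take up its shape in the saddle point? The electronic distortion energy of partner A at B3LYP-D3(BJ)/def2-SVP in the gas phase, 5.0 kcal/mol, and that of partner B, 5.6 kcal/mol, are about the same. Opposite that cost stands an electronic interaction energy of -15.7 kcal/mol between the two distorted partners at the transition state at B3LYP-D3(BJ)/def2-SVP in the gas phase.

One question remains: how far has the step come? C6-C7 has made 16% of its change in bond order at the transition state, and C2-C1 has made 18% of its change in bond order. At the transition state, C2-C1 and C6-C7 are about equally far along. On average the two forming bonds stand at 17% of their change in bond order at the transition state, and the calculation has a synchronicity of 0.95 at the transition state. The blind forecast that the transition state would be early holds: the saddle point is early.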